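The bonds to make and break are read by atom label off this reaction: `C[C:7](Cl)=[C:5]=O.CC(F)=[C:3]=[O:9]>>C/C(F)=[C:3]1\[C@@:7](C)(Cl)[C:5](=O)[O:9]1`. The step drawn here, read from left to right, is a [2+2] cycloaddition of two ketenes to a 4-alkylidene beta-lactone (the diketene type). On the left stand two ketenes. One, `C[C:7](Cl)=[C:5]=O`, has C7 carrying a methyl group and a chlorine, with a double bond to C5, and C5 holds the carbonyl oxygen. The other, `CC(F)=[C:3]=[O:9]`, has a carbon carrying a methyl group and a fluorine, with a double bond to C3, and C3 has a double bond to O9. On the right stands one molecule, `C/C(F)=[C:3]1/[O:9][C:5](=O)[C@:7]1(C)Cl`, which holds every atom of both ketenes. Its four-membered ring consists of three carbons and one oxygen. Two bonds are new: C7-C3 joins carbon to carbon, and C5-O9 joins the carbonyl carbon of the chlorine ketene to the oxygen of the fluorine ketene. C7-C5 drops to a single bond. C3-O9 drops to a single bond as well. C7 ends up with four different groups, namely methyl, chlorine, C3 and C5, and the product is drawn as one mirror form at that centre. C5 is the lactone carbonyl carbon. C3 carries a double bond outside the ring to the carbon with the methyl group and the fluorine, drawn with one fixed geometry. The comparison is of electronic energies in the gas phase; one set of geometries, optimised at B3LYP-D3(BJ)/def2-SVP, serves both levels; a reaction energy is the difference between the separate, relaxed molecules of the two sides. At B3LYP-D3(BJ)/def2-SVP this step's reaction energy is -46.7 kcal/mol; at B3LYP-D3(BJ)/def2-TZVP it is -40.1 kcal/mol, a shift of +6.6 kcal/mol. Within the class, over 134 counted steps, the median shift is +6.4 kcal/mol and eight of ten fall between +5.9 kcal/mol and +7.2 kcal/mol; this step, not one of those counted, lies inside that span. On a further step of the class, its reaction energy at B3LYP-D3(BJ)/def2-SVP plus 6.4 kcal/mol stands for the one at B3LYP-D3(BJ)/def2-TZVP, usually to within 0.8 kcal/mol, as far as that span reaches from the median; such a margin covers the move from one level to the other and says nothing of the error left at the second. On this step: -46.7 kcal/mol plus 6.4 kcal/mol gives -40.3 kcal/mol, where B3LYP-D3(BJ)/def2-TZVP gives -40.1 kcal/mol, a gap of 0.2 kcal/mol, inside the margin.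

How often such an estimate holds was counted on some computed cases of the class; for further cases it may hold less often.

This step's reaction energy is better taken from ωB97M-V/def2-TZVP, which on the same geometries gives -47.4 kcal/mol.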